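You asked what it takes to turn one ring past the other in these two drawings. Begin at the methyl group on the far end of `Cc1ncc2c(n1)n[c:10]([NH2:5])[c:3](-[c:9]1[c:2]([CH3:4])ccc[c:6]1[Cl:8])[cH:1]2`, which is compound P. That methyl sits on a six-membered ring holding two nitrogens, and this ring shares an edge with a second six-membered ring holding one nitrogen. Follow the second ring round to C3, where the bond to C9 leaves for a benzene ring. Now begin at the propyl chain of `CCCN(c1cccc2ncccc12)c1s[c:11]([CH3:18])[c:16](-[c:19]2[c:13]([Cl:12])cc(Cl)c[cH:17]2)[n:15]1`, which is compound Q. The chain hangs on a nitrogen that also carries a quinoline unit, and the same nitrogen leads into a five-membered ring holding one sulfur and one nitrogen, N15. Step round that ring to C16, where the bond to C19 leaves for a benzene ring with a chlorine on its far side, away from the axis. In each the step is a turn about the bond between two aromatic rings, by way of the flat form. Both axes are single bonds between carbons, and each has a benzene ring at one end. The partner at the other end differs: a six-membered ring in compound P, a five-membered ring in compound Q. A neural network potential named OrbMol v2 provided both energies and geometries. Take the neighbours of each axis first, then follow the path point by point. Around C9-C3 of compound P, C10 bears an amino group, C1 bears a hydrogen, C2 bears a methyl group and C6 bears a chlorine. In the flat form of compound P C2 lines up with C1, and C6 with C10. The angle between the two ring planes of compound P reads 10° in the transition structure, against about 85° in the first minimum and about 90° in the second minimum. The dihedral angle C2-C9-C3-C10 of compound P is 174° in the transition structure. Now look at the two meeting places. Where C2 of compound P passes C1, H4···H1 closes to 1.94 Å at the transition state, and where C6 of compound P passes C10, Cl8···H5 closes to 2.19 Å at the saddle point. Then check the axis itself and the angle beside it. C9-C3 of compound P goes from 1.49 Å in the first minimum to 1.50 Å at the saddle point and to 1.49 Å in the second minimum. The angle C9-C3-C10 of compound P reads 131° at the saddle point, against 120° in the first minimum and 120° in the second minimum. Read the second drawing in the same order. Of the four atoms beside the axis of compound Q, C11 bears a methyl group, N15 is bare, C13 bears a chlorine and C17 bears a hydrogen. In the flat form of compound Q C13 lines up with N15, and C17 with C11. At the saddle point the angle between the two ring planes of compound Q comes to 0°; it is about 60° in the first minimum and about 65° in the second minimum. The torsion angle C13-C19-C16-C11 of compound Q measures 180° at the transition state. Its two meeting places come next. At the transition state, where C13 of compound Q meets N15, Cl12···N15 is down to 2.85 Å, and where C17 of compound Q passes C11, the nearest approach is H17···H18 at 2.07 Å. The axis and its angle finish the geometry. At the saddle point C19-C16 of compound Q comes to 1.49 Å; it is 1.48 Å in the first minimum and 1.48 Å in the second minimum. The angle C19-C16-C11 of compound Q goes from 124° in the first minimum to 127° at the transition state and to 125° in the second minimum. With both shapes in hand, turn to the climb. Gas-phase electronic energy is meant, counted from the starting form. The computation gives a 35.2 kcal/mol barrier for compound P and a saddle point 8.0 kcal/mol above the start for compound Q. A single starting conformer stands behind each barrier. End minus start of compound P is 0.0 kcal/mol, too little to call one the lower. End minus start of compound Q is 0.3 kcal/mol, too little to call one the lower. Compound Q passes over a barrier 27.2 kcal/mol lower than that of compound P. Look back along both walks to see what else sits on each frame. These molecules differ in more than the groups next to the axis. The propyl chain and the quinoline unit belong to compound Q alone, and the fused pair of rings at the axis to compound P alone. A single way over the top was located in each molecule, and others may exist. All of these numbers come from a single method throughout. The potential was built to copy ωB97M-V in def2-TZVPD.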